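`C1C[C:4]([CH:9]=[CH2:2])=[CH:5]C1.COC[CH:6]=[S:8]`

Ring to watch: six atoms, C2, C9, C4, C5, C6 and S8. Drawn out, the step is `C1C[C:4]([CH:9]=[CH2:2])=[CH:5]C1.COC[CH:6]=[S:8]>>COC[C@@H:6]1[C@@H:5]2CCC[C:4]2=[CH:9][CH2:2][S:8]1`. As drawn, from left to right, this step is a hetero-Diels-Alder reaction of a diene with a thiocarbonyl compound. Partner A is `[CH2:2]=[CH:9][C:4]1=[CH:5]CCC1`, which bears C2, C4, C5 and C9, and partner B is `COC[CH:6]=[S:8]`, which bears C6 and S8.

Reading the drawing: C5-C6 forms and C2-S8 forms, and these two new bonds close the ring. C6-S8 drops to a single bond. C9-C2 and C5-C4 each drop to a single bond, while C4-C9 rises to a double bond. Now the neighbours. C2 is a methylene end and C9 carries one hydrogen. C4 and C5 both belong to the five-membered carbon ring, which stays in the product, fused to the new sulfur ring along C4-C5. C6 bears the methoxymethyl group and one hydrogen, and C5 and C6 each end up as stereocentres.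

Open questions for myself: how far apart are the reacting ends at the transition state, how far has each new bond come, which partner gives electrons, what does it cost to bend each one into shape, how high is the climb, and where does the step end?

Start with geometry. The transition state has the endo shape, with methoxymethyl as the reference group. The optimised structure has C5-C6 at 2.28 Å and C2-S8 at 2.54 Å at the transition state. For scale, the path finishes with a C5-C6 distance of 1.54 Å at the product end of the path and a C2-S8 distance of 1.84 Å.

Next, bonding. The charges are IAO charges and the bond orders are of Wiberg's kind, in the IAO basis, at B3LYP-D3(BJ)/def2-SVP. The bond order of C5-C6 at the transition state, 0.35, and that of C2-S8, 0.31, are about the same. C5-C6 has made 33% of its change in bond order at the transition state, and C2-S8 has made 29% of its change in bond order. Inside partner A the ring bonds stand at a bond order of 1.31 for C4-C9, a bond order of 1.45 for C5-C4 and a bond order of 1.58 for C9-C2. Partner B keeps a bond order of 1.51 for C6-S8. Placing the whole structure on the path: on average the two forming bonds stand at 31% of their change in bond order, and the transition state is early. Along the path the bonds change in one stage.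

Now the electrons, and with them the energies. Here the level is ωB97M-V/def2-TZVP//B3LYP-D3(BJ)/def2-SVP in the gas phase, energies are told in electronic energy and a barrier is measured from the separated molecules, save where something else is named. Among the frontier orbitals, the gap from the HOMO of partner A to the LUMO of partner B at B3LYP-D3(BJ)/def2-SVP, 3.6 eV, is smaller than the gap from the HOMO of partner B to the LUMO of partner A at B3LYP-D3(BJ)/def2-SVP, 5.4 eV. On charge, partner A has given up 0.15 e of charge at the transition state, and partner B has taken up 0.15 e of charge at the transition state.

Then the price of bending. The electronic distortion energy of partner A at B3LYP-D3(BJ)/def2-SVP in the gas phase, 13.8 kcal/mol, is larger than that of partner B, 7.6 kcal/mol. Once the bent partners meet, the calculation has an electronic interaction energy of -21.5 kcal/mol between the two distorted partners at the transition state at B3LYP-D3(BJ)/def2-SVP in the gas phase.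

How high is the climb? The step needs a barrier that comes to 7.3 kcal/mol above the separated molecules, in electronic energy at ωB97M-V/def2-TZVP//B3LYP-D3(BJ)/def2-SVP in the gas phase.

And where does it end? The path closes with a reaction energy that comes to -43.1 kcal/mol between the separate, relaxed molecules of the two sides, in electronic energy at ωB97M-V/def2-TZVP//B3LYP-D3(BJ)/def2-SVP in the gas phase.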